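`CC[C:2](=[CH2:5])[CH2:4][O:7][C:9]#[N:6]`

Let us begin with the ring of six reacting atoms at the saddle point, where the bonds change: C2, C5, N6, C9, O7 and C4. On the board we write the step as `CC[C:2](=[CH2:5])[CH2:4][O:7][C:9]#[N:6]>>CC[C:2]([CH2:5][N:6]=[C:9]=[O:7])=[CH2:4]`.

On the left, O7 is bonded to C4 and to C9, and C9 ends in N6 as a cyano group. C2 carries an ethyl group, C4, and a double bond to the methylene end C5. On the right, N6 is bonded to C5, and N6, C9 and O7 form a chain of two double bonds.

The step drawn here, read from left to right, is a [3,3]-sigmatropic rearrangement of an allylic cyanate or thiocyanate to an isocyanate or isothiocyanate.

Reading across the arrow, N6-C5 forms and O7-C4 breaks. C4-C2 rises to a double bond, and C2-C5 drops to a single bond. C9-O7 rises to a double bond, and N6-C9 drops to a double bond.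

We take the saddle point and the minima on both sides as optimised at B3LYP-D3(BJ)/def2-SVP; every other level here is a single point on those structures. How high is the barrier at the level of the geometry? And how far does that number differ from level to level?

The level is B3LYP-D3(BJ)/def2-SVP in the gas phase and the energies are given in electronic energy, unless something else is named; a barrier is counted from the reactant at its lowest located minimum.

For the geometry's own level, the calculation gives a 15.3 kcal/mol barrier in electronic energy above the reactant at its lowest located minimum at B3LYP-D3(BJ)/def2-SVP in the gas phase. The first single point brings a 19.5 kcal/mol barrier in electronic energy above the reactant at its lowest located minimum at ωB97M-V/def2-TZVP//B3LYP-D3(BJ)/def2-SVP in the gas phase. The second single point comes to a 21.6 kcal/mol barrier in electronic energy above the reactant at its lowest located minimum at ωB97X-D/def2-SVP//B3LYP-D3(BJ)/def2-SVP in the gas phase.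

What about the energy of the whole step, from reactant to product? We start again from the geometry's own level, with a -30.5 kcal/mol reaction energy in electronic energy between the reactant and the product, each at its lowest located minimum at B3LYP-D3(BJ)/def2-SVP in the gas phase. The first single point has a -26.8 kcal/mol reaction energy in electronic energy between the reactant and the product, each at its lowest located minimum at ωB97M-V/def2-TZVP//B3LYP-D3(BJ)/def2-SVP in the gas phase. The second has a -31.6 kcal/mol reaction energy in electronic energy between the reactant and the product, each at its lowest located minimum at ωB97X-D/def2-SVP//B3LYP-D3(BJ)/def2-SVP in the gas phase.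

Now we set the barriers against the geometry's own level, taking the single points in the same order. First, going from B3LYP-D3(BJ)/def2-SVP to ωB97M-V/def2-TZVP//B3LYP-D3(BJ)/def2-SVP, in electronic energy in the gas phase, raises the barrier, counted from the reactant at its lowest located minimum, by 4.2 kcal/mol. Finally, going from B3LYP-D3(BJ)/def2-SVP to ωB97X-D/def2-SVP//B3LYP-D3(BJ)/def2-SVP, in electronic energy in the gas phase, raises the barrier, counted from the reactant at its lowest located minimum, by 6.3 kcal/mol.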